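`C[C:4]1=[C:2](c2ccc(F)cc2)[CH2:5][S:9](=O)(=O)[CH2:8]1`

Both reactants hold a five-membered ring of one sulfur atom and four carbon atoms. In this ring, S9 carries two oxygen atoms and is joined to the methylene carbons C5 and C8, while C2 and C4 share the double bond. C4 bears a methyl group in both molecules. The one change is the group on C2: `C[C:4]1=[C:2](c2ccc(F)cc2)[CH2:5][S:9](=O)(=O)[CH2:8]1` has a 4-fluorophenyl group there, and `C[C:4]1=[C:2](F)[CH2:5][S:9](=O)(=O)[CH2:8]1` has a fluoro group. Two bonds break, C5-S9 and C8-S9, and sulfur dioxide leaves behind a diene with methylene ends at C5 and C8. The varied group sits on C2, an atom that neither gains nor loses a neighbour but is bonded to C5, one of the two carbons that lose their bond to S9.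

The forecaster reasoned that the aryl ring on C2 would extend the conjugation of the forming diene. It reasoned that this conjugation should already help at the transition state. The forecaster thought that a fluorine on C2 would extend no conjugation. It also thought that fluorine should destabilize electron density developing at C5, which is probably mistaken, as a fluorine on the neighbouring carbon tends to stabilize such density inductively. The forecaster expected the 4-fluorophenyl member to have the lower barrier. It reasoned that a pericyclic step should damp the size of the gap.

Barriers are counted from the reactant at its lowest located minimum; unless something else is named they are given in electronic energy, in the gas phase, at ωB97M-V/def2-TZVP//B3LYP-D3(BJ)/def2-SVP. The blind forecast that the 4-fluorophenyl member would have the lower barrier does not hold: the barrier in electronic energy above the reactant at its lowest located minimum at ωB97M-V/def2-TZVP//B3LYP-D3(BJ)/def2-SVP in the gas phase for the 4-fluorophenyl member, 35.2 kcal/mol, is higher than that for the fluoro member, 33.9 kcal/mol. As to the size of the gap, the blind forecast of 2.5 kcal/mol for the gap by which the 4-fluorophenyl member would lie below the other, both barriers taken in electronic energy above the reactant at its lowest located minimum at ωB97M-V/def2-TZVP//B3LYP-D3(BJ)/def2-SVP in the gas phase, came out 3.8 kcal/mol too large. Between the two members, the barrier in electronic energy above the reactant at its lowest located minimum at ωB97M-V/def2-TZVP//B3LYP-D3(BJ)/def2-SVP in the gas phase of the 4-fluorophenyl member lies 1.3 kcal/mol above that of the fluoro member.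

Attention now turns to the transition state of each member, with the two carbon-sulfur bonds taken one at a time. By bond order is meant the Wiberg bond order in the IAO basis, by charge the IAO charge, at B3LYP-D3(BJ)/def2-SVP. On its position along the path, the transition state is central in both members. C5 is bonded to C2, and the bond to ask about next is C5-S9. Here the two members are about the same in the share of its change in bond order that C5-S9 has made, the charge on C8 and the charge on S9, all at the transition state. C8 is reached from C2 through C4, and its bond to S9 comes next. At C8-S9, the share of its change in bond order that C8-S9 has made at the transition state of the fluoro member, 56%, is smaller than that at the transition state of the 4-fluorophenyl member, 62%. On C5 itself, the charge on C5 at the transition state of the 4-fluorophenyl member, -0.35 e, is more positive than that at the transition state of the fluoro member, -0.39 e.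

Both members end as a diene and sulfur dioxide. For the end of the step, the reaction energy in electronic energy between the separate, relaxed molecules of the two sides at ωB97M-V/def2-TZVP//B3LYP-D3(BJ)/def2-SVP in the gas phase for the fluoro member, 15.1 kcal/mol, is lower than that for the 4-fluorophenyl member, 19.4 kcal/mol. For the geometries' own level, the barrier in electronic energy above the reactant at its lowest located minimum at B3LYP-D3(BJ)/def2-SVP in the gas phase for the fluoro member, 20.0 kcal/mol, and that for the 4-fluorophenyl member, 20.5 kcal/mol, are about the same.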